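`CC(C)[NH:4][CH2:1][CH3:6]`

Three bonds are at stake in the drawn structures: C1-H1 breaks, C1-C6 breaks, and C6-H1 forms. The reactant `CC(C)[NH:4][CH2:1][CH3:6]` is a secondary amine whose nitrogen N4 carries an isopropyl group and an ethyl group; C1 is the methylene carbon of the ethyl group, C6 its methyl carbon, and H1 one of the hydrogens on C1. H1 passes from C1 to the neighbouring C6 while the link between these carbons is given up, so the methyl group departs as methane, `[CH4:6]`. What remains is `[H]/[C-:1]=[NH+:4]/C(C)C`, in which C1 keeps one hydrogen and its bond to N4. That fragment is drawn with a negative formal charge on C1 and a positive one on N4, and C1-N4 rises to a double bond. At the saddle point C1, H1 and C6 form a three-membered ring of reacting atoms, and the C1-N4 bond lies outside this ring. The saddle point and the minima on both sides of it were optimised at B3LYP-D3(BJ)/def2-SVP in the gas phase; every other level enters as a single point on those geometries.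

How high is the barrier to this loss of methane, and how does the number differ among the levels applied? As a convention for what follows, energies are given in electronic energy at B3LYP-D3(BJ)/def2-SVP in the gas phase, unless something else is named, and a barrier is counted from the minimum at the reactant end of the path. For the height of the saddle point, on the geometries optimised at B3LYP-D3(BJ)/def2-SVP, the saddle point's and those of the minima on both sides, the barrier in electronic energy above the minimum at the reactant end of the path in the gas phase comes to 73.4 kcal/mol at B3LYP-D3(BJ)/def2-SVP, 73.4 kcal/mol at B3LYP/def2-SVP and 79.5 kcal/mol at M06-2X/def2-TZVP.

How does the energy of the product side stand at the same levels? The geometry's own level yields a reaction energy in electronic energy between the minima at the two ends of the path at B3LYP-D3(BJ)/def2-SVP in the gas phase that comes to 47.5 kcal/mol. Without the dispersion term the calculation has a reaction energy in electronic energy between the minima at the two ends of the path at B3LYP/def2-SVP//B3LYP-D3(BJ)/def2-SVP in the gas phase that comes to 45.7 kcal/mol. The third level returns a reaction energy in electronic energy between the minima at the two ends of the path at M06-2X/def2-TZVP//B3LYP-D3(BJ)/def2-SVP in the gas phase that comes to 47.0 kcal/mol.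

What remains are the shifts of the barrier against the geometry's own level. As for the dispersion term, at B3LYP-D3(BJ)/def2-SVP, in electronic energy, the D3(BJ) dispersion term moves the barrier, counted from the minimum at the reactant end of the path, by 0.1 kcal/mol, which counts as about the same. As for the third level, in electronic energy in the gas phase, the change from B3LYP-D3(BJ)/def2-SVP to M06-2X/def2-TZVP//B3LYP-D3(BJ)/def2-SVP raises the barrier, counted from the minimum at the reactant end of the path, by 6.0 kcal/mol.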